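Which groups sit on the reacting atoms? The reaction as drawn is `CC(=O)O[C@H]1C[C@H:5]2[N:6]=[N:7][C@@H:1]1[CH:3]=[N:4]2>>CC(=O)O[C@H]1C[CH:5]=[N:4][CH:3]=[CH:1]1.[N:7]#[N:6]`. C1 and C5 are the two bridgehead carbons of a bicycle, each bearing one hydrogen. C1 is joined to the ring carbon that carries the ester group, and C5 is joined to the methylene group. Three bridges of two atoms link the bridgeheads: N6 and N7, C3 and N4, and the ester-bearing carbon with its methylene group.

Which bonds change? C1-N7 and N6-C5 break. C1-C3 and C5-N4 rise to double bonds, N4-C3 drops to a single bond, and N7-N6 rises to a triple bond in the departing dinitrogen. The ring left behind has six atoms. As drawn, from left to right, this step is a retro-Diels-Alder loss of dinitrogen from the bicyclic adduct of an azine and an alkene.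

What should this step cost? The forecaster expected an easy loss of dinitrogen, because the leaving molecule would be among the most stable small molecules. It thought that opening the compact cage should ease the step as well. The forecaster reasoned that the triple bond and the new conjugated double bonds should outweigh the two broken sigma bonds. It expected a strongly downhill reaction.

How high is the barrier? What follows is electronic energy at ωB97M-V/def2-TZVP on geometries from B3LYP-D3(BJ)/def2-SVP in the gas phase wherever nothing else is named, with each barrier counted from the reactant at its lowest located minimum. The climb to the saddle point comes out as a 10.3 kcal/mol barrier in electronic energy above the reactant at its lowest located minimum at ωB97M-V/def2-TZVP//B3LYP-D3(BJ)/def2-SVP in the gas phase. The blind forecast of 20.0 kcal/mol for the barrier in electronic energy above the reactant at its lowest located minimum at ωB97M-V/def2-TZVP//B3LYP-D3(BJ)/def2-SVP in the gas phase came out 9.7 kcal/mol too high.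

What do the vibrations do to this number? Next comes an 8.4 kcal/mol barrier in electronic energy with zero-point energy above the reactant at its lowest located minimum at ωB97M-V/def2-TZVP//B3LYP-D3(BJ)/def2-SVP in the gas phase. After it stands an 8.6 kcal/mol barrier in enthalpy above the reactant at its lowest located minimum at ωB97M-V/def2-TZVP//B3LYP-D3(BJ)/def2-SVP in the gas phase. Then there is an 8.1 kcal/mol barrier in free energy (harmonic, 1 atm) above the reactant at its lowest located minimum at ωB97M-V/def2-TZVP//B3LYP-D3(BJ)/def2-SVP in the gas phase. The treatment of low modes after Grimme gives each vibration an entropy between that of a harmonic oscillator and that of a free rotor, closer to the rotor the softer the vibration, while zero-point energy and enthalpy stay harmonic. With it the step has an 8.2 kcal/mol barrier in free energy (low modes after Grimme, 1 atm) above the reactant at its lowest located minimum at ωB97M-V/def2-TZVP//B3LYP-D3(BJ)/def2-SVP in the gas phase. A change of standard state brings an 8.1 kcal/mol barrier in free energy (harmonic, 1 M) above the reactant at its lowest located minimum at ωB97M-V/def2-TZVP//B3LYP-D3(BJ)/def2-SVP in the gas phase and an 8.2 kcal/mol barrier in free energy (low modes after Grimme, 1 M) above the reactant at its lowest located minimum at ωB97M-V/def2-TZVP//B3LYP-D3(BJ)/def2-SVP in the gas phase.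

What do other methods make of the same structures? Keeping the structures of the saddle point and of the minima on both sides as B3LYP-D3(BJ)/def2-SVP gave them, the barrier in electronic energy above the reactant at its lowest located minimum in the gas phase is 6.9 kcal/mol at B3LYP-D3(BJ)/def2-SVP, 10.8 kcal/mol at ωB97X-D/6-311+G(d,p), 10.7 kcal/mol at ωB97X-D/def2-TZVP and 10.3 kcal/mol at ωB97M-V/def2-TZVP. Set against B3LYP-D3(BJ)/def2-SVP, ωB97X-D/6-311+G(d,p)//B3LYP-D3(BJ)/def2-SVP raises the barrier, counted from the reactant at its lowest located minimum, by 3.9 kcal/mol, both in electronic energy in the gas phase. In the same way, set against B3LYP-D3(BJ)/def2-SVP, ωB97X-D/def2-TZVP//B3LYP-D3(BJ)/def2-SVP raises the barrier, counted from the reactant at its lowest located minimum, by 3.8 kcal/mol, both in electronic energy in the gas phase.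

What does a surrounding medium do? Going from the gas phase to a conductor-like polarizable continuum model of toluene at B3LYP-D3(BJ)/def2-SVP, in electronic energy, moves the barrier, counted from the reactant at its lowest located minimum, by 0.9 kcal/mol, which counts as about the same, and going from the gas phase to the SMD (solvation model based on density) continuum model of toluene at B3LYP-D3(BJ)/def2-SVP, in electronic energy, raises the barrier, counted from the reactant at its lowest located minimum, by 1.1 kcal/mol. For the second solvent, going from the gas phase to a conductor-like polarizable continuum model of acetonitrile at B3LYP-D3(BJ)/def2-SVP, in electronic energy, raises the barrier, counted from the reactant at its lowest located minimum, by 1.7 kcal/mol, and going from the gas phase to the SMD (solvation model based on density) continuum model of acetonitrile at B3LYP-D3(BJ)/def2-SVP, in electronic energy, raises the barrier, counted from the reactant at its lowest located minimum, by 2.2 kcal/mol.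

Where does the step lead? The path ends with a -36.7 kcal/mol reaction energy in electronic energy between the minima at the two ends of the path at ωB97M-V/def2-TZVP//B3LYP-D3(BJ)/def2-SVP in the gas phase. Beside it stands a -35.1 kcal/mol reaction energy in electronic energy between the minima at the two ends of the path at B3LYP-D3(BJ)/def2-SVP in the gas phase. The calculation also yields a -34.7 kcal/mol reaction energy in electronic energy between the separate, relaxed molecules of the two sides at ωB97M-V/def2-TZVP//B3LYP-D3(BJ)/def2-SVP in the gas phase. The blind forecast of -50.0 kcal/mol for the reaction energy in electronic energy between the separate, relaxed molecules of the two sides at ωB97M-V/def2-TZVP//B3LYP-D3(BJ)/def2-SVP in the gas phase came out 15.3 kcal/mol too low.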